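`CC(=O)N(C)[C:1]([CH2:3][CH2:5][CH:9]=[CH2:4])=[CH2:2]`

Six carbon atoms carry every change in `C=CCCC(=C)N(C)C(C)=O`: C2, C1, C3, C5, C9 and C4, which at the transition state form a ring of six atoms in a chair shape. In the reactant they are a chain, with C2 and C4 as its two methylene ends. C1 also bears the nitrogen of the N-methylacetamide group, which takes no part in the bond changes.

Which bonds must change? C4-C2 forms and closes the ring, while C5-C3 breaks on the opposite side. C1-C2 drops to a single bond and C3-C1 rises to a double bond. C4-C9 drops to a single bond and C9-C5 rises to a double bond. The labelled reaction is `CC(=O)N(C)[C:1]([CH2:3][CH2:5][CH:9]=[CH2:4])=[CH2:2]>>CC(=O)N(C)[C:1](=[CH2:3])[CH2:2][CH2:4][CH:9]=[CH2:5]`. Written without labels, the product is the same molecule as the reactant.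

How high is the saddle point, and what does that height mean? A convention comes in here: barriers are counted from the reactant at its lowest located minimum; unless something else is named they are given in electronic energy, in the gas phase, at ωB97M-V/def2-TZVP//B3LYP-D3(BJ)/def2-SVP. In that convention the chair saddle point has a barrier in electronic energy above the reactant at its lowest located minimum at ωB97M-V/def2-TZVP//B3LYP-D3(BJ)/def2-SVP in the gas phase that comes to 39.9 kcal/mol.

What does the zero-point energy do to this value? According to the frequencies, going from electronic energy to electronic energy with zero-point energy at B3LYP-D3(BJ)/def2-SVP in the gas phase moves the barrier, counted from the reactant at its lowest located minimum, by 0.9 kcal/mol, which counts as about the same. The calculation then gives a barrier in electronic energy with zero-point energy above the reactant at its lowest located minimum at ωB97M-V/def2-TZVP//B3LYP-D3(BJ)/def2-SVP in the gas phase that comes to 39.0 kcal/mol.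

What does the enthalpy say? Here going from electronic energy to enthalpy at B3LYP-D3(BJ)/def2-SVP in the gas phase lowers the barrier, counted from the reactant at its lowest located minimum, by 1.5 kcal/mol. The result is a barrier in enthalpy above the reactant at its lowest located minimum at ωB97M-V/def2-TZVP//B3LYP-D3(BJ)/def2-SVP in the gas phase that comes to 38.3 kcal/mol.

Next comes the free energy, and with it the quantity that enters a rate. For this step the computed value is a barrier in free energy (harmonic, 1 atm) above the reactant at its lowest located minimum at ωB97M-V/def2-TZVP//B3LYP-D3(BJ)/def2-SVP in the gas phase that comes to 40.0 kcal/mol.

Does the treatment of the low modes matter? With that treatment, going from electronic energy to free energy (low modes after Grimme, 1 atm) at B3LYP-D3(BJ)/def2-SVP in the gas phase moves the barrier, counted from the reactant at its lowest located minimum, by 0.0 kcal/mol, which counts as about the same.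

One choice remains, the standard state. For a dissolved species the standard state of a free energy is a concentration of one mole per litre, where a gas is referred to a pressure of one atmosphere. Does the change of reference touch a step with one molecule on each side? The calculation finds a barrier in free energy (harmonic, 1 M) above the reactant at its lowest located minimum at ωB97M-V/def2-TZVP//B3LYP-D3(BJ)/def2-SVP in the gas phase that comes to 40.0 kcal/mol.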